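`Cl[C:6]#[N+:7][O-:3].CC(=O)OC[CH:8]=[C:1](C)C`

C6 and O3 of `Cl[C:6]#[N+:7][O-:3]` each have to take a new bond to one end of the double bond C1-C8 in `CC(=O)OC[CH:8]=[C:1](C)C`. Whichever way the two molecules meet, C1-C8 drops to a single bond, and C6-N7, drawn triple in the reactant, is drawn double in the product. C6 keeps its chlorine. C1 carries two methyl groups, and C8 carries one hydrogen and the methylene that links it to the acetate oxygen. The two ends of the double bond differ, and two ring closures can be drawn.

On the methyl-bearing carbon at carbon path, C6-C1 forms and O3-C8 forms, and the five-membered ring of `CC(=O)OC[C@@H:8]1[O:3][N:7]=[C:6](Cl)[C:1]1(C)C` closes with the two methyl groups on the ring carbon bound to C6. On the methyl-bearing carbon at oxygen path, C6-C8 forms and O3-C1 forms, and the five-membered ring of `CC(=O)OC[C@@H:8]1[C:6](Cl)=[N:7][O:3][C:1]1(C)C` closes with the two methyl groups on the ring carbon bound to O3. Both rings hold the atoms C6, N7, O3, C1 and C8, in two different sequences.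

Two terms need fixing here: by bond order is meant the Wiberg bond order in the IAO basis, by charge the IAO charge, at B3LYP-D3(BJ)/def2-SVP. How far have the new bonds come at each transition state? How high is each barrier? Do the two barriers stand apart? And where do the two transition states differ in charge?

In each transition state the reacting atoms form a ring of five atoms. Take the methyl-bearing carbon at carbon path, with its new bonds C6-C1 and O3-C8. In the optimised structure, C6-C1 has covered 24% of the way to its product bond order at the transition state of the methyl-bearing carbon at carbon path, and O3-C8 has covered 20% of the way to its product bond order. Now the methyl-bearing carbon at oxygen path, with its new bonds C6-C8 and O3-C1. Here the calculation finds that C6-C8 has covered 24% of the way to its product bond order at the transition state of the methyl-bearing carbon at oxygen path, and O3-C1 has covered 18% of the way to its product bond order. As for the place of these two structures along their paths, the transition state is early in both paths.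

The height of each barrier comes next. Energies are given in electronic energy at ωB97M-V/def2-TZVP//B3LYP-D3(BJ)/def2-SVP in the gas phase, unless something else is named, and a barrier is counted from the separated molecules. Set side by side, the barrier in electronic energy above the separated molecules at ωB97M-V/def2-TZVP//B3LYP-D3(BJ)/def2-SVP in the gas phase on the methyl-bearing carbon at oxygen path, 10.1 kcal/mol, and that on the methyl-bearing carbon at carbon path, 10.8 kcal/mol, are about the same. Put as a gap, the barrier in electronic energy above the separated molecules at ωB97M-V/def2-TZVP//B3LYP-D3(BJ)/def2-SVP in the gas phase of the methyl-bearing carbon at carbon path and that of the methyl-bearing carbon at oxygen path lie 0.7 kcal/mol apart, which counts as about the same. For a verdict between the two, the methyl-bearing carbon at oxygen path and the methyl-bearing carbon at carbon path lie too close to name a winner.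

What differs between the two transition states? C6 and O3 belong to `[O-:3][N+:7]#[C:6]Cl`, and the two paths are about the same in the charge on C6 and the charge on O3, all at the transition state. That leaves C1 and C8, the two ends of the double bond. C8 meets O3 where C1 meets C6, and C8 meets C6 where C1 meets O3. On the methyl-bearing carbon at carbon path, the calculation places a charge of 0.04 e on C1 at the transition state of the methyl-bearing carbon at carbon path and a charge of -0.12 e on C8. On the methyl-bearing carbon at oxygen path, it places a charge of 0.07 e on C1 at the transition state of the methyl-bearing carbon at oxygen path and a charge of -0.17 e on C8.

Beyond the transition states lie the two closed rings. The reaction energy in electronic energy between the separate, relaxed molecules of the two sides at ωB97M-V/def2-TZVP//B3LYP-D3(BJ)/def2-SVP in the gas phase on the methyl-bearing carbon at oxygen path, -63.4 kcal/mol, is lower than that on the methyl-bearing carbon at carbon path, -61.2 kcal/mol. The method behind the optimised structures has its own pair of barriers: the barrier in electronic energy above the separated molecules at B3LYP-D3(BJ)/def2-SVP in the gas phase on the methyl-bearing carbon at oxygen path, 4.2 kcal/mol, and that on the methyl-bearing carbon at carbon path, 5.0 kcal/mol, are about the same.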